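Exam question: trace the step `C[C:3](C(=[OH+])/[CH:8]=[CH:5]/F)=[CH2:4]>>C[C+:3]1C(O)=[CH:8][C@H:5](F)[CH2:4]1` along its path from the reactant end to the product end, and state where its transition state lies and how high its barrier stands.

At the reactant end stands the open-chain cation `C[C:3](C(=[OH+])/[CH:8]=[CH:5]/F)=[CH2:4]`, with no bond yet between its two chain ends. The formal positive charge is drawn on the oxygen, which carries one hydrogen and is double-bonded to the central carbon of the chain. That central carbon bears two arms. One arm is C3, which carries a methyl group and is double-bonded to the methylene end C4. The other arm is C8, which is double-bonded to C5, and C5 carries the fluorine.

The drawn product `C[C+:3]1[CH2:4][C@@H:5](F)[CH:8]=C1O` holds a five-membered ring. C4-C5 is the new bond that closes this ring. C4-C3 drops to a single bond, and C8-C5 drops to a single bond. A new carbon-carbon double bond runs from C8 to the central carbon, which now bears a neutral hydroxy group. The formal positive charge is drawn on C3, which keeps its methyl group. C5 keeps its fluorine and has four different neighbours as drawn: hydrogen, fluorine, C4 and C8.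

As drawn, from left to right, this step is a Nazarov cyclisation.

By bond order is meant the Wiberg bond order in the IAO basis. Energies are given in electronic energy at B3LYP-D3(BJ)/def2-SVP in the gas phase, unless something else is named, and a barrier is counted from the minimum at the reactant end of the path.

The atoms to look at along the path are C4 and C5, the two chain ends. For the distance between them, the calculation finds that 49% into the stretch of the path in which the bonds change, the electronic energy at B3LYP-D3(BJ)/def2-SVP in the gas phase stands at 14.4 kcal/mol above the minimum at the reactant end of the path; C4-C5 is 2.18 Å long (bond order 0.34).

Where does the transition state lie? The transition state comes at 54% of the stretch of the path in which the bonds change. How far has the bond change come there? Judged by how far the bond change has come at the transition state, 41% (under 40% early, over 60% late), the transition state is central; the per cent of the stretch says where it lies on the way, which is another measure. How high does the path stand at that saddle point? The climb comes out as a 14.6 kcal/mol barrier in electronic energy above the minimum at the reactant end of the path at B3LYP-D3(BJ)/def2-SVP in the gas phase, with a 14.2 kcal/mol barrier in electronic energy above the minimum at the reactant end of the path at ωB97M-V/def2-TZVP//B3LYP-D3(BJ)/def2-SVP in the gas phase beside it.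

Then C4 and C5 are the atoms to look at again, and in the calculation 98% into the stretch of the path in which the bonds change, the electronic energy at B3LYP-D3(BJ)/def2-SVP in the gas phase stands at 0.9 kcal/mol above the minimum at the reactant end of the path; C4-C5 is 1.58 Å long (bond order 0.91).

The point at 98% of that stretch is not the path's end: its energy stands 3.6 kcal/mol above the minimum at the product end of the path. The whole step has a reaction energy of -2.7 kcal/mol in electronic energy between the minima at the two ends of the path at B3LYP-D3(BJ)/def2-SVP in the gas phase.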